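`C[C@@H:5]1[C:4](=[O:1])[CH2:9][CH:7]=[C:6]1c1cccc([N+](=O)[O-])c1`

A: The reactant is a five-membered ring ketone. Its carbonyl carbon C4 carries O1 and stands between C5 and the methylene carbon C9. C5 bears a methyl group, and its neighbour C6 bears a nitrophenyl group and a double bond to C7.

B: And the step as drawn?

A: It is `C[C@@H:5]1[C:4](=[O:1])[CH2:9][CH:7]=[C:6]1c1cccc([N+](=O)[O-])c1>>C/[CH:5]=[C:6](\c1cccc([N+](=O)[O-])c1)[CH:7]=[CH2:9].[C-:4]#[O+:1]`. The step drawn here, read from left to right, is a cheletropic loss of carbon monoxide from a cyclic ketone to a diene.

B: Which bonds change?

A: C5-C4 and C9-C4 break. C6-C7 drops to a single bond. C5-C6 rises to a double bond, and so does C7-C9.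

B: What would one expect from the structures alone?

A: The forecaster reasoned that the barrier would come from stretching two carbon-carbon single bonds before the new pi bonds formed. It expected some help from the methyl group and the nitrophenyl group.

B: And the energy balance of the step?

A: The forecaster judged that the lost carbonyl would be roughly offset by the triple bond of carbon monoxide and two conjugated alkenes. It expected the step to cost some energy overall, moderated by conjugation with the aryl group.

B: How high is the climb, then?

A: Barriers are counted from the reactant at its lowest located minimum; unless something else is named they are given in electronic energy, in the gas phase, at ωB97M-V/def2-TZVP//B3LYP-D3(BJ)/def2-SVP. The calculation finds a barrier of 55.3 kcal/mol in electronic energy above the reactant at its lowest located minimum at ωB97M-V/def2-TZVP//B3LYP-D3(BJ)/def2-SVP in the gas phase. The blind forecast of 42.0 kcal/mol for the barrier in electronic energy above the reactant at its lowest located minimum at ωB97M-V/def2-TZVP//B3LYP-D3(BJ)/def2-SVP in the gas phase was 13.3 kcal/mol too low.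

B: What comes next among the kinds of energy?

A: Next comes a barrier of 52.8 kcal/mol in electronic energy with zero-point energy above the reactant at its lowest located minimum at ωB97M-V/def2-TZVP//B3LYP-D3(BJ)/def2-SVP in the gas phase.

B: And enthalpy?

A: The enthalpy of activation is the enthalpy of the transition state minus that of the reactant, which adds zero-point, thermal and pressure-volume terms to the electronic energy. This step has a barrier of 53.2 kcal/mol in enthalpy above the reactant at its lowest located minimum at ωB97M-V/def2-TZVP//B3LYP-D3(BJ)/def2-SVP in the gas phase.

B: Free energy?

A: Here we have a barrier of 52.4 kcal/mol in free energy (harmonic, 1 atm) above the reactant at its lowest located minimum at ωB97M-V/def2-TZVP//B3LYP-D3(BJ)/def2-SVP in the gas phase. A change of standard state gives a barrier of 52.4 kcal/mol in free energy (harmonic, 1 M) above the reactant at its lowest located minimum at ωB97M-V/def2-TZVP//B3LYP-D3(BJ)/def2-SVP in the gas phase. A different treatment of the low modes gives a barrier of 52.4 kcal/mol in free energy (low modes after Grimme, 1 atm) above the reactant at its lowest located minimum at ωB97M-V/def2-TZVP//B3LYP-D3(BJ)/def2-SVP in the gas phase. The last variant is a barrier of 52.4 kcal/mol in free energy (low modes after Grimme, 1 M) above the reactant at its lowest located minimum at ωB97M-V/def2-TZVP//B3LYP-D3(BJ)/def2-SVP in the gas phase.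

B: Where does the count start?

A: Everything so far starts from the reactant at its lowest located minimum. The minimum at the reactant end of the path is a starting point of its own, and from there the calculation has a barrier of 55.3 kcal/mol in electronic energy above the minimum at the reactant end of the path at ωB97M-V/def2-TZVP//B3LYP-D3(BJ)/def2-SVP in the gas phase.

B: Where does the step lead?

A: The path shows a reaction energy in electronic energy between the minima at the two ends of the path at ωB97M-V/def2-TZVP//B3LYP-D3(BJ)/def2-SVP in the gas phase that comes to 24.8 kcal/mol.

B: And at the level of the geometry?

A: We have a reaction energy in electronic energy between the minima at the two ends of the path at B3LYP-D3(BJ)/def2-SVP in the gas phase that comes to 29.2 kcal/mol.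

B: And for the molecules once apart?

A: The calculation records a reaction energy in electronic energy between the separate, relaxed molecules of the two sides at ωB97M-V/def2-TZVP//B3LYP-D3(BJ)/def2-SVP in the gas phase that comes to 24.9 kcal/mol. The blind forecast of 8.0 kcal/mol for the reaction energy in electronic energy between the separate, relaxed molecules of the two sides at ωB97M-V/def2-TZVP//B3LYP-D3(BJ)/def2-SVP in the gas phase was 16.9 kcal/mol too low.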